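The question is how high the barrier of the step `FC(F)(F)[C:7]([CH:1]=[CH2:4])=[CH2:3].Clc1ccccc1[CH:6]=[O:8]>>FC(F)(F)[C:7]1=[CH:1][CH2:4][O:8][C@H:6](c2ccccc2Cl)[CH2:3]1` lies and what its transition state looks like.

The forecaster could see the two structures, the bonds that change, the level and the medium, and it could see no number of the calculation. Reading the drawing gives the setting. The step drawn here, read from left to right, is a hetero-Diels-Alder reaction of a diene with a heterodienophile. Partner A is `[CH2:4]=[CH:1][C:7](=[CH2:3])C(F)(F)F`, which bears C1, C3, C4 and C7, and partner B is `[O:8]=[CH:6]c1ccccc1Cl`, which bears C6 and O8. The trifluoromethyl group stands on C7 and the chlorophenyl ring on C6. Two bonds form, C3-C6 and C4-O8. The ring of the product holds six atoms: C3, C7, C1, C4, O8 and C6. In the drawing, C7-C1 rises to a double bond, while C3-C7, C1-C4 and C6-O8 each drops to a single bond.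

From these structures the forecaster reasoned that the trifluoromethyl group on C7 would withdraw density from the diene. It thought the aldehyde would be electron-poor as well, and it judged the donor-acceptor pairing to be weak. The forecaster argued that the carbonyl oxygen would be a poor terminus. The forecaster assumed that neither a catalyst nor a solvent would ease the electronic barrier. It reasoned that the loss of translational and rotational freedom on association would add to that barrier in free energy.

For the geometry the forecaster reasoned that C6 would be the electrophilic site and that C3 would be the more polarizable diene terminus. C3-C6 should therefore be the shorter of the two forming bonds. It expected C4-O8 to stay longer, since the oxygen lone pairs should engage only as the ring closes. Both bonds should still be stretched, and the forecaster concluded that the transition state would be central on the path.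

For the calculation, what follows is free energy (low modes after Grimme, 1 M) at ωB97M-V/def2-TZVP on geometries from B3LYP-D3(BJ)/def2-SVP in the gas phase, with each barrier counted from the separated molecules, wherever nothing else is named. The frontier orbitals of the separate partners open the account: the gap from the HOMO of partner A to the LUMO of partner B at B3LYP-D3(BJ)/def2-SVP, 5.0 eV, is smaller than the gap from the HOMO of partner B to the LUMO of partner A at B3LYP-D3(BJ)/def2-SVP, 5.6 eV. At the saddle point there is a single imaginary frequency of 539i cm-1. The path runs in one stage.

Reaching that point costs each partner energy for deformation. The electronic distortion energy of partner B at B3LYP-D3(BJ)/def2-SVP in the gas phase, 11.1 kcal/mol, is smaller than that of partner A, 27.5 kcal/mol. What the distorted partners get back from each other is an electronic interaction energy of -23.0 kcal/mol between the two distorted partners at the transition state at B3LYP-D3(BJ)/def2-SVP in the gas phase. The 27.5 kcal/mol of electronic energy to distort partner A, the 11.1 kcal/mol of electronic energy to distort partner B and the electronic interaction energy of -23.0 kcal/mol between them add up to the barrier of 15.6 kcal/mol in electronic energy above the separated molecules at B3LYP-D3(BJ)/def2-SVP in the gas phase. The calculation arrives at a barrier of 36.4 kcal/mol at ωB97M-V/def2-TZVP//B3LYP-D3(BJ)/def2-SVP in the gas phase, in free energy (low modes after Grimme, 1 M), above the separated molecules. The blind forecast of 34.0 kcal/mol for the barrier in free energy (low modes after Grimme, 1 M) above the separated molecules at ωB97M-V/def2-TZVP//B3LYP-D3(BJ)/def2-SVP in the gas phase turned out 2.4 kcal/mol too low. Beyond the saddle point the path ends in the closed ring `FC(F)(F)C1=CCO[C@H](c2ccccc2Cl)C1`, with a reaction energy of -12.1 kcal/mol at ωB97M-V/def2-TZVP//B3LYP-D3(BJ)/def2-SVP in the gas phase, in free energy (low modes after Grimme, 1 M), between the separate, relaxed molecules of the two sides.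

Back at the saddle point, the question turns to the two forming bonds. The optimised structure has C3-C6 at 2.12 Å at the transition state. The forecast of 2.10 Å for C3-C6 turned out 0.02 Å too short, which counts as a hit. At the oxygen end of the ring the same structure has C4-O8 at 1.93 Å. The forecast of 2.35 Å for C4-O8 turned out 0.42 Å too long. For scale, the path ends with C3-C6 at 1.54 Å at the product end of the path and C4-O8 at 1.42 Å.

How far the bonds have come is a matter of bond order. The bond orders are of Wiberg's kind, in the IAO basis, at B3LYP-D3(BJ)/def2-SVP. The saddle point carries a bond order of 0.42 for C3-C6 at the transition state and a bond order of 0.43 for C4-O8. The three bonds drawn double on the left side stand at a bond order of 1.39 for C3-C7, a bond order of 1.41 for C1-C4 and a bond order of 1.40 for C6-O8. The one bond drawn double only on the right side stands at a bond order of 1.41 for C7-C1. C3-C6 has covered 43% of the way to its product bond order, and C4-O8 has covered 44% of the way to its product bond order. The two forming bonds have made 43% of their change in bond order on average. The blind forecast that the transition state would be central holds: the saddle point is central.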